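Let's start with the groups on the ring, before any arrows. Take the structure on the left of this reaction: `CC(=O)OC[C:2]1=[CH:4][C@H:3](C)[O:6]1>>CC(=O)OC[C:2](/[CH:4]=[CH:3]/C)=[O:6]`. The reactant holds a four-membered ring with one oxygen in it and one carbon-carbon double bond. What sits on C2? It bears the ring oxygen O6, the double bond to C4, and a methylene arm that ends in an acetate ester. C4 carries one hydrogen. What sits on C3? A hydrogen and a methyl group, and C3 is a stereocentre as drawn. O6 has no substituent: it joins C2 to C3 and closes the ring.

Now read the right-hand side. The chain runs from the methyl group through C3 and C4 to C2, and from C2 through the methylene to the acetate. O6 hangs on C2 alone, as a ketone oxygen. The ring is gone. What must have happened? One link has been cut: O6-C3 breaks. Now count the bonds at the two atoms it joined. C3 is left one bond short, and C4-C3 rises to a double bond. O6 is left one bond short as well, and O6-C2 rises to a double bond. C2 cannot carry both of these, so C2-C4 drops to a single bond. No link appears between atoms that were unbonded: the four atoms stay in one chain, O6, C2, C4, C3, with a double bond at each end. The double bond between C3 and C4 is drawn trans, and C3 is no stereocentre in the product. The ester arm and the methyl group take part in none of these bond changes. How high is the barrier to this ring opening?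

No structure was relaxed in a solvent: each number there rests on single points at the gas-phase geometries and is set against the gas phase; energies are electronic, at B3LYP-D3(BJ)/def2-SVP, the barrier counted from the minimum at the reactant end of the path; 0.5 kcal/mol or less counts as about the same. In the calculation, this ring opening has a barrier of 22.1 kcal/mol in the gas phase. Acetonitrile lowers the barrier by 1.2 kcal/mol in the conductor-like model and lowers it by 1.0 kcal/mol in SMD. Toluene lowers the barrier by 0.6 kcal/mol in the conductor-like model and lowers it by 0.4 kcal/mol in SMD: the second counts as about the same as in the gas phase. Acetonitrile leaves the barrier 0.6 kcal/mol below where toluene leaves it, both in the conductor-like model. By charge is meant the IAO charge. The labelled atoms are the ring atoms as drawn, C2, C3, C4 and O6, and at them O6-C3 breaks, O6-C2 rises to a double bond, C4-C3 rises to a double bond and C2-C4 drops to a single bond. The labelled atoms bear 0.19 e more charge, whatever its sign, at the transition state than at the reactant end of the path. In every 100 steps computed alike whose labelled atoms bear over 0.10 e more charge, signs aside, at the transition state, acetonitrile in the conductor-like model lowers the barrier in 64, raises it in 15 and leaves it about the same in 21: this step belongs to the 64 with the lower barrier; in SMD acetonitrile lowers this step's barrier.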